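Start from the drawing, `[H]/N=[C:6](\C)[CH2:2][NH:5][N:7](C)C>>[NH:5]=[CH2:2].[H]/N=[C:6](\C)[N:7](C)C`. The reactant is a hydrazine with an imine in its side chain: C6 is the imine carbon, carrying a methyl group and a double bond to a nitrogen with one hydrogen; C2 is a methylene between C6 and N5; N5 bears one hydrogen; N7 bears two methyl groups. The steps classed with this one are steps that start from one molecule, taken from a public data set and computed anew; they share one pattern of bonds with it: a carbon-nitrogen bond forms, a carbon-carbon bond breaks, a nitrogen-nitrogen bond breaks and a carbon-nitrogen single bond becomes a double bond. The sorting looks at the changing bonds and at which of them share an atom, at nothing beyond in the molecule; the members hold up to 9 non-hydrogen atoms. The chain of reacting atoms runs C6, C2, N5, N7, and the step cuts it in two places: C2-C6 breaks and N7-N5 breaks. N7-C6 forms, which puts the dimethylamino nitrogen on the imine carbon in the place of C2. C2-N5 rises to a double bond. At the saddle point these four atoms form a ring of four atoms. The one reactant molecule gives two product molecules. C2 and N5 leave as methanimine, `C=N`, and the rest is an amidine, `[H]/N=[C:6](\C)[N:7](C)C`, with C6 bearing the imine nitrogen, the methyl group and N7. Measured from the minimum at the reactant end of the path, the two barriers share one level, B3LYP-D3(BJ)/def2-SVP in the gas phase, which also gave geometries and harmonic frequencies; in this class one molecule passes through the saddle point. No vibration is ever at rest; what all of them keep at absolute zero is the zero-point energy, and its change enters the barrier. In electronic energy the barrier is 70.3 kcal/mol, with zero-point energy 68.3 kcal/mol: this step's correction comes to -2.0 kcal/mol. 55 of this class's steps give a median correction of -3.0 kcal/mol; their middle four fifths span -3.9 kcal/mol to -1.9 kcal/mol; the step told here lies inside that range. A margin of 1.1 kcal/mol around the electronic barrier less 3.0 kcal/mol took in at least four in five of these steps: keep it for a further step. What the median correction gives here, 67.3 kcal/mol, misses the computed 68.3 kcal/mol by 1.0 kcal/mol: inside the margin.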